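When the four-membered ring of `C[Si](C)(C)O[C@H:8]1[C:4](C)=[CH:9][C:1]1=O` opens, how high is the barrier to each of the two alkenes it can give, and in what do the two paths differ?

Both paths start from this one structure and change the same bonds. The ring holds four carbons. C1 is the carbonyl carbon, C9 bears a hydrogen and is doubly bonded to C4, and C4 carries the methyl group. C8 carries a hydrogen and an oxygen, and that oxygen leads on to a silicon with three methyl groups. C8 also closes the ring back to C1. C8 is drawn as a stereocentre in the reactant, and in both products it is an alkene carbon.

On both paths C1-C8 breaks, and the ring becomes an open chain. C4-C8 rises to a double bond, C9-C4 drops to a single bond, and C1-C9 rises to a double bond. The carbonyl oxygen stays on C1, which ends as the central carbon of a ketene.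

The fork therefore lies in the name of the new alkene and in no bond. One path is drawn as `C[Si](C)(C)O[C@H:8]1[C:4](C)=[CH:9][C:1]1=O>>C[Si](C)(C)O/[CH:8]=[C:4](\C)[CH:9]=[C:1]=O` and gives the E-alkene. The other is drawn as `C[Si](C)(C)O[C@H:8]1[C:4](C)=[CH:9][C:1]1=O>>C[Si](C)(C)O/[CH:8]=[C:4](/C)[CH:9]=[C:1]=O` and gives the Z-alkene. In the E-alkene, the oxygen on C8 stands across the new double bond from C9; in the Z-alkene, it stands on the side of C9.

Three questions are open. Where on each path does the saddle point stand? How high is each barrier? What differs between the two paths, and what does not?

Some conventions come next, starting with the electronic structure: charges are IAO charges and bond orders are Wiberg bond orders in the IAO basis, at B3LYP-D3(BJ)/def2-SVP. For the position of the saddle points, the transition state is central in both paths.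

For the heights, the level is ωB97M-V/def2-TZVP//B3LYP-D3(BJ)/def2-SVP in the gas phase and the energies are given in electronic energy, unless something else is named; a barrier is counted from the minimum at the reactant end of the path. Setting the two paths side by side, from the Z-alkene path to the E-alkene path the barrier in electronic energy above the minimum at the reactant end of the path at ωB97M-V/def2-TZVP//B3LYP-D3(BJ)/def2-SVP in the gas phase goes down by 13.9 kcal/mol, from 38.9 kcal/mol to 25.0 kcal/mol. As the verdict on this pair, the E-alkene path is favoured over the Z-alkene path, of the paths computed.

What do the two saddle points look like at the bond that breaks and at its two carbons? Here the two paths are about the same in the C1-C8 distance, the charge on C1 and the charge on C8, all at the transition state.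

The paths do differ at their product ends, where the two alkenes stand apart. In the calculation, the reaction energy in electronic energy between the minima at the two ends of the path at ωB97M-V/def2-TZVP//B3LYP-D3(BJ)/def2-SVP in the gas phase on the E-alkene path, 1.3 kcal/mol, is higher than that on the Z-alkene path, -2.6 kcal/mol.

A last look goes to the barriers from the functional used for the geometries. The E-alkene path has a barrier on the E-alkene path of 21.9 kcal/mol in electronic energy above the minimum at the reactant end of the path at B3LYP-D3(BJ)/def2-SVP in the gas phase. The Z-alkene path has a barrier on the Z-alkene path of 35.8 kcal/mol in electronic energy above the minimum at the reactant end of the path at B3LYP-D3(BJ)/def2-SVP in the gas phase.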